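Consider the reaction `[H]/[N:9]=[N:3]/[N:8]=C.O=[C:5]([NH2:4])[CH3:6]>>C=[N:8][N:3]([NH2:9])[CH3:6].O=[C:5]=[NH:4]`, in which `CC(N)=O` hands a hydrogen and its methyl group to `[H]/N=N/N=C`. How high is the barrier, and what kind of transition state does the step have? The answer is wanted in the following convention. Bond orders (Wiberg, IAO basis) and IAO charges are ours, at B3LYP-D3(BJ)/def2-SVP on the geometries of the RGD1 data set. The saddle point and the energies are that set's own: electronic energies at B3LYP-D3/TZVP in the gas phase, each side as the set optimised it, each molecule on its own. The set assigned the saddle point to this reaction with a trained classifier, and it reports no path followed from it at a DFT level.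

The solution begins with the drawn structures. In the amide, N4 carries H4, and C5 carries the methyl carbon C6. In the partner, N9 and N3 are joined by a double bond, and N3 is also bonded to N8. In the products the former H4 sits on N9 and C6 on N3, while the remaining fragment is `[NH:4]=[C:5]=O`. Two bonds therefore form, H4-N9 and C6-N3, and two break, N4-H4 and C6-C5. In the drawing C5-N4 rises to a double bond and N3-N9 drops to a single bond. The atoms H4, N9, N3, C6, C5 and N4 close a ring of six at the transition state.

What has to be settled next is how far each of the four bonds stands at the saddle point. For the hydrogen transfer, N4-H4 stands at 88% of its change in bond order at the transition state, and H4-N9 stands at 85% of its change in bond order. What of the methyl transfer? Here C6-C5 stands at 60% of its change in bond order, whereas C6-N3 stands at 34% of its change in bond order. Within the methyl pair, at the transition state, C6-C5 is further along than C6-N3. The distances in the optimised structure are 1.04 Å for H4-N9 and 2.32 Å for C6-N3 and 1.85 Å for N4-H4 and 2.13 Å for C6-C5 at the transition state. How even is the change over the ring? The calculation returns a synchronicity of 0.80 at the transition state, and on average the four forming and breaking bonds stand at 67% of their change in bond order at the transition state. On the position of the transition state, the saddle point is late.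

How high is the climb? The computed result is a barrier above the separate reactants that comes to 75.6 kcal/mol. The balance between the two sides is a reaction energy of 3.8 kcal/mol. For the back reaction the data set has a reverse barrier of 71.8 kcal/mol above the separate products.

In short: a barrier of 75.6 kcal/mol above the separate reactants at B3LYP-D3/TZVP; a late transition state. A second calculation, at the more reliable ωB97M-V/def2-TZVP//B3LYP-D3(BJ)/def2-SVP and with each molecule at its lowest located minimum, gives this step a forward barrier of 87.2 kcal/mol.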